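Notes on one step, to reread later: `c1(ccc(-c2ccccc2)cc1)[C@]1(C[CH2:6][N:3](C(C)C)C(C)C)C(NCN2[C@H]1CCCC2)=O.c1ccc2C([N:8](C(c2c1)=O)[O:4])=O>>C1N2CCCC[C@H]2[C@@](C[CH:6][N:3](C(C)C)C(C)C)(C(=O)N1)c1ccc(-c2ccccc2)cc1.O=C1c2ccccc2C(=O)[N:8]1[OH:4]`.

Left side first. C6 is a methylene carbon that carries H6 and one more hydrogen. It is bonded to N3 and to a second methylene group, and that group joins a ring carbon bearing a biphenyl group. N3 is a tertiary amine nitrogen with two isopropyl groups besides C6. On the other partner, O4 sits on N8 and carries the unpaired electron as drawn. N8 stands between two carbonyl groups in a five-membered ring fused to a benzene ring.

The drawing shows a hydrogen atom transfer to the phthalimide N-oxyl radical.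

H6-O4 forms and C6-H6 breaks. In the products, C6 is the radical centre and O4 carries the former H6.

The forecaster was given the drawings, the bonds that change, the method and the questions, and no number. The forecaster reasoned that the lone pair on N3 would overlap with the breaking C6-H6 bond and weaken it. The forecaster thought that the two carbonyl groups would make the new oxygen-hydrogen bond strong. It expected a step close to thermoneutral. It argued that an electron-poor oxyl and an electron-rich carbon-hydrogen bond would be well matched, and it expected charge-transfer help at the transition state. The forecaster judged that attraction between the partners would take back some of this advantage. The forecaster inferred that a nearly thermoneutral step would have a central transition state, with H6 shared between C6 and O4. It assumed that H6-O4 would be a little shorter than C6-H6, since an oxygen-hydrogen bond should be intrinsically shorter.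

Now the transition state. The saddle point has lengths of 1.54 Å for H6-O4 and 1.17 Å for C6-H6. Concerning the forming bond, the guess of 1.22 Å for H6-O4 came out 0.32 Å too short. The guess of 1.30 Å for C6-H6 proved 0.13 Å too long. For scale, compare C6-H6 at 1.10 Å at the reactant end and H6-O4 at 1.01 Å at the product end of the path. Around the reacting atoms, the computation returns N3-C6 at 1.46 Å at the start of the path, N3-C6 at 1.40 Å in the transition state and N3-C6 at 1.37 Å in the path's last minimum. On the oxyl side come N8-O4 at 1.26 Å at the reactant end of the path, N8-O4 at 1.31 Å at the saddle point and N8-O4 at 1.36 Å at the product end.

Energies next. The measure is gas-phase electronic energy, from the two partners' complex. OrbMol v2 (a neural network potential) supplied both geometries and energies. The potential mimics ωB97M-V/def2-TZVPD. Every electronic energy holds a correction from a small network taught on similar steps at the potential's target DFT level.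

How high is the step? The calculation finds a 9.4 kcal/mol barrier. The blind guess of 9.0 kcal/mol for the barrier came out 0.4 kcal/mol too low. And the balance of the whole step? Here the computed value is a reaction energy of -1.4 kcal/mol from the first minimum to the last, the products staying together as one complex. The barrier counts from one conformer and arrangement of the partners, and a lower one is not ruled out. The electronic energies include no zero-point energy, and a hydrogen moves in this step.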